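Nothing is taken on trust here; each claim waits for its number. Begin with what the drawings show. One partner, `CC[C:7]#[N+:3][N-:5]C`, is a chain of three reacting atoms: C7 bears an ethyl group and is drawn with a triple bond to N3, N3 carries a formal positive charge, and N5 carries a formal negative charge and a methyl group. The other partner, `FC(F)(F)[C:1]#[CH:8]`, is an alkyne: C1 bears the trifluoromethyl group, and C8 bears only a hydrogen. The product, `CC[c:7]1[n:3][n:5](C)[cH:8][c:1]1C(F)(F)F`, is a five-membered ring holding two nitrogen atoms side by side.

Reading reactants against product gives the bond changes. C7-C1 forms, which sets the carbon with the ethyl group next to the carbon with the trifluoromethyl group. N5-C8 forms, which sets the nitrogen with the methyl group next to the carbon with the hydrogen. The triple bonds drawn for C7-N3 and C1-C8 appear in the product as ring bonds.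

What has to be known? How high is the barrier? Where on the path does the transition state lie? Do the two new bonds change in one stage or in several, and how far has each come at the top? The drawings answer none of this.

Two conventions come ahead of any number. On energies, what follows is electronic energy at B3LYP-D3(BJ)/def2-SVP in the gas phase wherever nothing else is named, with each barrier counted from the complex of the two partners. On bonding, by bond order is meant the Wiberg bond order in the IAO basis.

Start at the reactant end and look at the two gaps that must close, from C7 to C1 and from N5 to C8. 2% into the stretch of the path in which the bonds change, the electronic energy at B3LYP-D3(BJ)/def2-SVP in the gas phase stands at 2.6 kcal/mol above the complex of the two partners; C7-C1 is 2.61 Å long (bond order 0.08), N5-C8 is 2.59 Å long (0.10).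

The next thing to ask is the position of the top. In the calculation, the transition state lies at 18% of the stretch of the path in which the bonds change. At that place the same two gaps and the energy are what to look at: 18% into the stretch of the path in which the bonds change, the electronic energy at B3LYP-D3(BJ)/def2-SVP in the gas phase stands at 3.7 kcal/mol above the complex of the two partners; C7-C1 is 2.42 Å long (bond order 0.18), N5-C8 is 2.41 Å long (0.19). A sceptic then asks how that position is to be classed, and judged by how far the bond changes have come, the transition state is early.

Now the height. The path's own top gives a barrier in electronic energy above the complex of the two partners at B3LYP-D3(BJ)/def2-SVP in the gas phase that comes to 3.7 kcal/mol. Does one functional deserve belief by itself? A second energy on the same geometry gives a barrier in electronic energy above the complex of the two partners at ωB97M-V/def2-TZVP//B3LYP-D3(BJ)/def2-SVP in the gas phase that comes to 5.1 kcal/mol.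

What of the two new bonds relative to each other at the top? The computed bond orders say that N5-C8 and C7-C1 are about equally far along at the transition state. As for the shape of the whole change, along the path the bonds change in one stage. Where each bond reaches its midpoint is also given: C7-C1 is half changed at 49% of the stretch of the path in which the bonds change, and N5-C8 is half changed at 51% of that stretch.

Last, go beyond the top toward the product end and inspect once again the two contacts and the energy. 75% into the stretch of the path in which the bonds change, the electronic energy at B3LYP-D3(BJ)/def2-SVP in the gas phase stands at 63.0 kcal/mol below the complex of the two partners; C7-C1 is 1.65 Å long (bond order 1.02), N5-C8 is 1.63 Å long (1.02).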